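`C/[CH:7]=[N+:3](/C)[O-:5].FC(F)(F)OC[C:2]#[CH:8]`

The nitrone carbon C7 carries a methyl group and a hydrogen, and N3 carries a methyl group and O5. The terminal alkyne carbon C8 carries a hydrogen, and C2 carries the trifluoromethoxymethyl group. The reaction as drawn is `C/[CH:7]=[N+:3](/C)[O-:5].FC(F)(F)OC[C:2]#[CH:8]>>C[C@H:7]1[N:3](C)[O:5][C:2](COC(F)(F)F)=[CH:8]1`. As drawn, from left to right, this step is a 1,3-dipolar cycloaddition of a nitrone to an alkyne. The new bonds are C7-C8 and O5-C2, C7-N3 drops to a single bond, and C2-C8 drops from a triple to a double bond. The product `C[C@@H]1C=C(COC(F)(F)F)ON1C` holds a ring of five atoms.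

The forecaster reasoned that the two methyl groups of the nitrone would slightly help the carbon-to-carbon interaction. It thought that the inductive pull of the trifluoromethoxymethyl group would lower the empty orbital of the alkyne a little. The forecaster reasoned that bending the linear alkyne unit would be costly, and that the barrier would lie somewhat above that of a nitrone adding to an alkene. The forecaster argued that two pi bonds would give way to two new sigma bonds, and it expected a strongly exothermic step. It expected the ring closure and the lost stabilisation of the nitrone to temper that gain.

The setting, unless another is named: electronic energy, ωB97M-V/def2-TZVP//B3LYP-D3(BJ)/def2-SVP, the gas phase, with a barrier measured from the separated molecules. The calculation gives a 10.5 kcal/mol barrier above the separated molecules, in electronic energy at ωB97M-V/def2-TZVP//B3LYP-D3(BJ)/def2-SVP in the gas phase. The blind forecast of 15.0 kcal/mol for the barrier in electronic energy above the separated molecules at ωB97M-V/def2-TZVP//B3LYP-D3(BJ)/def2-SVP in the gas phase was 4.5 kcal/mol too high.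

The first correction gives an 11.7 kcal/mol barrier above the separated molecules, in electronic energy with zero-point energy at ωB97M-V/def2-TZVP//B3LYP-D3(BJ)/def2-SVP in the gas phase. Enthalpy comes to an 11.1 kcal/mol barrier above the separated molecules, in enthalpy at ωB97M-V/def2-TZVP//B3LYP-D3(BJ)/def2-SVP in the gas phase. Free energy brings a 24.4 kcal/mol barrier above the separated molecules, in free energy (harmonic, 1 atm) at ωB97M-V/def2-TZVP//B3LYP-D3(BJ)/def2-SVP in the gas phase. At B3LYP-D3(BJ)/def2-SVP in the gas phase, free energy (harmonic, 1 atm) in place of electronic energy raises the barrier, counted from the separated molecules, by 13.9 kcal/mol. The treatment of the low modes yields a 25.2 kcal/mol barrier above the separated molecules, in free energy (low modes after Grimme, 1 atm) at ωB97M-V/def2-TZVP//B3LYP-D3(BJ)/def2-SVP in the gas phase.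

The standard state of a free energy for a dissolved species is the fixed reference concentration at which that species is counted. On that footing the calculation has a 22.5 kcal/mol barrier above the separated molecules, in free energy (harmonic, 1 M) at ωB97M-V/def2-TZVP//B3LYP-D3(BJ)/def2-SVP in the gas phase. The low-mode counterpart is a 23.3 kcal/mol barrier above the separated molecules, in free energy (low modes after Grimme, 1 M) at ωB97M-V/def2-TZVP//B3LYP-D3(BJ)/def2-SVP in the gas phase.

Turning to the electronic structure method, one set of structures, the saddle point and the minima on both sides as optimised at B3LYP-D3(BJ)/def2-SVP, gives a barrier in electronic energy above the separated molecules in the gas phase of 5.2 kcal/mol at B3LYP-D3(BJ)/def2-SVP, 4.4 kcal/mol at B3LYP-D3(BJ)/6-31G(d), 10.2 kcal/mol at B3LYP-D3(BJ)/def2-TZVP, 11.8 kcal/mol at M06-2X/def2-TZVP and 10.5 kcal/mol at ωB97M-V/def2-TZVP. Measured against the level of the geometries, going from B3LYP-D3(BJ)/def2-SVP to B3LYP-D3(BJ)/6-31G(d)//B3LYP-D3(BJ)/def2-SVP, in electronic energy in the gas phase, moves the barrier, counted from the separated molecules, by 0.8 kcal/mol: the two values count as about the same. Next, going from B3LYP-D3(BJ)/def2-SVP to B3LYP-D3(BJ)/def2-TZVP//B3LYP-D3(BJ)/def2-SVP, in electronic energy in the gas phase, raises the barrier, counted from the separated molecules, by 5.0 kcal/mol. Among these levels there is also this step: going from B3LYP-D3(BJ)/def2-SVP to M06-2X/def2-TZVP//B3LYP-D3(BJ)/def2-SVP, in electronic energy in the gas phase, raises the barrier, counted from the separated molecules, by 6.6 kcal/mol.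

Continuum solvent models come last. For acetonitrile, the barrier, counted from the separated molecules, rises by 4.5 kcal/mol on the way from the gas phase into a conductor-like polarizable continuum model of acetonitrile, at B3LYP-D3(BJ)/def2-SVP, in electronic energy. With the second model, the barrier, counted from the separated molecules, rises by 3.5 kcal/mol on the way from the gas phase into the SMD (solvation model based on density) continuum model of acetonitrile, at B3LYP-D3(BJ)/def2-SVP, in electronic energy. For toluene, the barrier, counted from the separated molecules, rises by 2.4 kcal/mol on the way from the gas phase into a conductor-like polarizable continuum model of toluene, at B3LYP-D3(BJ)/def2-SVP, in electronic energy. With its second model, the barrier, counted from the separated molecules, rises by 2.0 kcal/mol on the way from the gas phase into the SMD (solvation model based on density) continuum model of toluene, at B3LYP-D3(BJ)/def2-SVP, in electronic energy.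

The step ends in the ring product. The path has a -41.8 kcal/mol reaction energy between the minima at the two ends of the path, in electronic energy at B3LYP-D3(BJ)/def2-SVP in the gas phase. It also has a -44.0 kcal/mol reaction energy between the minima at the two ends of the path, in electronic energy at ωB97M-V/def2-TZVP//B3LYP-D3(BJ)/def2-SVP in the gas phase. The step has a -51.5 kcal/mol reaction energy between the separate, relaxed molecules of the two sides, in electronic energy at ωB97M-V/def2-TZVP//B3LYP-D3(BJ)/def2-SVP in the gas phase. The blind forecast of -42.0 kcal/mol for the reaction energy in electronic energy between the separate, relaxed molecules of the two sides at ωB97M-V/def2-TZVP//B3LYP-D3(BJ)/def2-SVP in the gas phase was 9.5 kcal/mol too high.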